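`CCOC(=O)[C:4]1=[C:5](c2ccccc2)[O:6][C:8](=[O:1])[C:10]1=[O:7]`

One group separates these two molecules, the group on C4: an ethoxycarbonyl group in `CCOC(=O)[C:4]1=[C:5](c2ccccc2)[O:6][C:8](=[O:1])[C:10]1=[O:7]`, a chloro group in `[O:1]=[C:8]1[O:6][C:5](c2ccccc2)=[C:4](Cl)[C:10]1=[O:7]`. Both rings carry a phenyl group on C5. The ring runs from C4 through C5, O6, C8 and C10 back to C4.

What has to happen can be read from the drawings. O6-C8 breaks and C8-C10 breaks, and C8 departs with O1 as carbon monoxide. C8-O1 rises to a triple bond, O6-C5 rises to a double bond, C4-C5 drops to a single bond and C10-C4 rises to a double bond, which leaves an open chain.

Where does the changed group stand in all this? C4 loses no neighbour, yet two of its ring bonds change order. C4 is joined to C10, one end of C8-C10, while O6-C8 is reached from C4 through C5.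

Three things have to be known. How high is the barrier with each group? How far has each breaking bond come at the transition state? Where does each step end?

Any energy needs its terms fixed: barriers are counted from the reactant at its lowest located minimum; unless something else is named they are given in electronic energy, in the gas phase, at ωB97M-V/def2-TZVP//B3LYP-D3(BJ)/def2-SVP. For these two rings, going from the ethoxycarbonyl member to the chloro member raises the barrier in electronic energy above the reactant at its lowest located minimum at ωB97M-V/def2-TZVP//B3LYP-D3(BJ)/def2-SVP in the gas phase by 4.9 kcal/mol, from 28.3 kcal/mol to 33.2 kcal/mol.

A difference between two barriers leaves open what happens at the saddle points. The measure for the bonds there has to be settled: bond orders are Wiberg bond orders in the IAO basis and charges are IAO charges, at B3LYP-D3(BJ)/def2-SVP.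

The bond at the neighbour of the varied carbon comes up next. How far has C8-C10 come in each member? The share of its change in bond order that C8-C10 has made at the transition state of the chloro member, 66%, is larger than that at the transition state of the ethoxycarbonyl member, 60%. Then the bond on the other side of C8, reached through C5. How far has O6-C8 come? The share of its change in bond order that O6-C8 has made at the transition state of the ethoxycarbonyl member, 76%, is smaller than that at the transition state of the chloro member, 82%.

Those are comparisons between members. Within each member, which of the two breaking bonds is further along? At the transition state of the ethoxycarbonyl member, O6-C8 is further along than C8-C10, and O6-C8 is further along than C8-C10 at the transition state of the chloro member.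

Where on the path do the two saddle points stand? The transition state is late in both members.

Do the atoms at the breaking bonds carry different charges in the two members? The two members are about the same in the charge on O6, the charge on C8 and the charge on C10, all at the transition state.

The end of the step still has to be checked, with carbon monoxide gone and the chain open. The reaction energy in electronic energy between the separate, relaxed molecules of the two sides at ωB97M-V/def2-TZVP//B3LYP-D3(BJ)/def2-SVP in the gas phase for the chloro member, 19.8 kcal/mol, is higher than that for the ethoxycarbonyl member, 12.2 kcal/mol.

One question remains: what do the barriers look like with the method used for the geometries themselves? There, the barrier in electronic energy above the reactant at its lowest located minimum at B3LYP-D3(BJ)/def2-SVP in the gas phase for the chloro member, 35.5 kcal/mol, is higher than that for the ethoxycarbonyl member, 31.2 kcal/mol.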